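On the board stands `CC/[N:2]=[N+:7](\C)[N-:3]C(C)=O.Br[C:6]#[CH:8]>>CC[N:2]1[N:7](C)[N:3](C(C)=O)[C:6](Br)=[CH:8]1`. At one end of the three-nitrogen chain, N2 carries an ethyl group. N7 in the middle carries a methyl group and the formal positive charge, and N3 at the other end carries an acetyl group and the formal negative charge. In the partner, C6 carries the bromine and C8 its hydrogen. Two bonds form, N2-C8 and N3-C6, and the drawn product holds a ring of five atoms.

The step drawn here, read from left to right, is a 1,3-dipolar cycloaddition of an azimine to an alkyne.

How high is its barrier? And when we speak of the barrier of this one saddle point, which number do we mean?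

We need a convention before any energy: the level is ωB97M-V/def2-TZVP//B3LYP-D3(BJ)/def2-SVP in the gas phase and the energies are given in electronic energy, unless something else is named; a barrier is counted from the separated molecules. On that convention the calculation gives a 12.2 kcal/mol barrier in electronic energy above the separated molecules at ωB97M-V/def2-TZVP//B3LYP-D3(BJ)/def2-SVP in the gas phase.

Now we walk along the kinds of energy, starting from this bare electronic energy. The zero-point correction brings us to a 13.3 kcal/mol barrier in electronic energy with zero-point energy above the separated molecules at ωB97M-V/def2-TZVP//B3LYP-D3(BJ)/def2-SVP in the gas phase. Enthalpy comes next, and we write down a 12.5 kcal/mol barrier in enthalpy above the separated molecules at ωB97M-V/def2-TZVP//B3LYP-D3(BJ)/def2-SVP in the gas phase. For free energy, the board then carries a 25.5 kcal/mol barrier in free energy (harmonic, 1 atm) above the separated molecules at ωB97M-V/def2-TZVP//B3LYP-D3(BJ)/def2-SVP in the gas phase. The low modes get their own treatment in a 25.4 kcal/mol barrier in free energy (low modes after Grimme, 1 atm) above the separated molecules at ωB97M-V/def2-TZVP//B3LYP-D3(BJ)/def2-SVP in the gas phase.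

The standard state of a dissolved species is the fixed reference concentration at which its free energy is quoted. Changing that state, we arrive at a 23.6 kcal/mol barrier in free energy (harmonic, 1 M) above the separated molecules at ωB97M-V/def2-TZVP//B3LYP-D3(BJ)/def2-SVP in the gas phase. With the low modes treated once again, the board shows a 23.6 kcal/mol barrier in free energy (low modes after Grimme, 1 M) above the separated molecules at ωB97M-V/def2-TZVP//B3LYP-D3(BJ)/def2-SVP in the gas phase.

Now we hold the geometries fixed and change the level. The barrier in electronic energy above the separated molecules in the gas phase, always with the saddle point and the minima on both sides as optimised at B3LYP-D3(BJ)/def2-SVP, comes to 6.9 kcal/mol at B3LYP-D3(BJ)/def2-SVP, 6.1 kcal/mol at B3LYP-D3(BJ)/6-31G(d), 9.9 kcal/mol at PBE0-D3(BJ)/def2-TZVP, 10.4 kcal/mol at ωB97X-D/def2-SVP and 12.2 kcal/mol at ωB97M-V/def2-TZVP. We take the shifts one at a time, each against the level of the geometry itself. To begin with, going from B3LYP-D3(BJ)/def2-SVP to B3LYP-D3(BJ)/6-31G(d)//B3LYP-D3(BJ)/def2-SVP, in electronic energy in the gas phase, moves the barrier, counted from the separated molecules, by 0.8 kcal/mol, which counts as about the same. Next on our list, going from B3LYP-D3(BJ)/def2-SVP to PBE0-D3(BJ)/def2-TZVP//B3LYP-D3(BJ)/def2-SVP, in electronic energy in the gas phase, raises the barrier, counted from the separated molecules, by 3.0 kcal/mol. And for the remaining functional, going from B3LYP-D3(BJ)/def2-SVP to ωB97X-D/def2-SVP//B3LYP-D3(BJ)/def2-SVP, in electronic energy in the gas phase, raises the barrier, counted from the separated molecules, by 3.5 kcal/mol.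

We turn to continuum solvent, still with this saddle point in front of us. One solvent has two models: going from the gas phase to a conductor-like polarizable continuum model of acetonitrile at B3LYP-D3(BJ)/def2-SVP, in electronic energy, raises the barrier, counted from the separated molecules, by 3.1 kcal/mol, and going from the gas phase to the SMD (solvation model based on density) continuum model of acetonitrile at B3LYP-D3(BJ)/def2-SVP, in electronic energy, raises the barrier, counted from the separated molecules, by 1.6 kcal/mol. The other solvent has two as well: going from the gas phase to a conductor-like polarizable continuum model of toluene at B3LYP-D3(BJ)/def2-SVP, in electronic energy, raises the barrier, counted from the separated molecules, by 1.7 kcal/mol, and going from the gas phase to the SMD (solvation model based on density) continuum model of toluene at B3LYP-D3(BJ)/def2-SVP, in electronic energy, moves the barrier, counted from the separated molecules, by 0.3 kcal/mol, which counts as about the same.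

Where does the step lead? It leads to `CCN1C=C(Br)N(C(C)=O)N1C`. The path shows a reaction energy of -55.5 kcal/mol in electronic energy between the minima at the two ends of the path at B3LYP-D3(BJ)/def2-SVP in the gas phase. The step has a reaction energy of -56.3 kcal/mol in electronic energy between the minima at the two ends of the path at ωB97M-V/def2-TZVP//B3LYP-D3(BJ)/def2-SVP in the gas phase.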